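`CC(=O)[N-:9]/[N+:2](C)=[N:3]/C(F)(F)F.Cl[C:1]#[CH:7]>>CC(=O)[N:9]1[N:2](C)[N:3](C(F)(F)F)[C:1](Cl)=[CH:7]1`

`CC(=O)[N-:9]/[N+:2](C)=[N:3]/C(F)(F)F.CS[C:1]#[CH:7]>>CS[C:1]1=[CH:7][N:9](C(C)=O)[N:2](C)[N:3]1C(F)(F)F`

The pair shown is made of two reactions of a single class: each time, from left to right as drawn, a 1,3-dipolar cycloaddition of an azimine to an alkyne.

Same in both: the azimine on the left-hand side, a chain N9-N2-N3. N9 carries the acetyl group and a negative formal charge, N2 carries the methyl group and a positive formal charge and is double-bonded to N3, and N3 carries the trifluoromethyl group. Its partner on the left is an alkyne, C1 triple-bonded to C7, with a hydrogen on C7. The one group that changes sits on C1: the chloro member has a chlorine atom there, the methylthio member a methylthio group attached through its sulfur.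

On the right-hand side each member has one neutral molecule with a five-membered ring, running N9, N2, N3, C1, C7 and back to N9. Two bonds form, the same two in both members: N3-C1 and N9-C7. N3-N2 drops to a single bond, and C1-C7 is triple on the left and double on the right. The formal charges on N9 and N2 are gone, and no link between two atoms of the left-hand side is gone.

C1 is an atom whose bonds change, so the changed group stands directly on a reacting atom, on both sides. On the left that atom is an alkyne carbon; on the right it is a ring carbon. N3, the new neighbour of C1, carries the trifluoromethyl group, so on the right the changed group and the trifluoromethyl group stand on adjacent ring atoms.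

Only the level changes; the reaction energies stay electronic and in the gas phase; one definition serves both members: right-hand side less left-hand side, taken between the separate, relaxed molecules of the two sides; a difference of 1.0 kcal/mol or less is too close to call; above that, the lower reaction energy is the more negative or less positive one; reactants and products keep the structures optimised at B3LYP-D3(BJ)/def2-SVP, at whichever level their energy is computed.

At M06-2X/def2-TZVP, -66.6 kcal/mol is computed as the reaction energy of the chloro member, -64.0 kcal/mol as that of the methylthio member; the difference comes to 2.6 kcal/mol, and the lower value belongs to the chloro member.

The chloro member has a reaction energy of -69.4 kcal/mol at ωB97M-V/def2-TZVP, the methylthio member one of -65.7 kcal/mol; the two differ by 3.7 kcal/mol, with the chloro member the lower.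

The difference, the methylthio member's reaction energy less the chloro member's, is itself a reaction energy: that of a formal exchange, the methylthio member's reaction run forwards and the chloro member's run backwards.

As the level changes, the chloro member's reaction energy shifts by -2.8 kcal/mol, the methylthio member's by -1.7 kcal/mol; the difference was +2.6 kcal/mol and becomes +3.7 kcal/mol: a change of 1.1 kcal/mol.

From 390 reactions of this class 590 pairs were formed and counted: this change of level shifts a reaction energy by 2.8 kcal/mol and the difference within a pair by 0.3 kcal/mol, median sizes; in eight pairs out of ten the difference changes by at most 0.7 kcal/mol; a lower member is named at M06-2X/def2-TZVP in 488 pairs; at ωB97M-V/def2-TZVP that member stays lower in 459, gives way in none, and the call is too close in 29; the pairs counted for the class include this pair.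

Given a further pair from this class, the difference at M06-2X/def2-TZVP serves as the estimate at ωB97M-V/def2-TZVP, to within 0.7 kcal/mol eight times out of ten; of the 488 ranked pairs the ranking survives in 459; for a single reaction energy the median shift is 2.8 kcal/mol: at least twice a difference's 0.3 kcal/mol; the 0.7 kcal/mol reflects how the differences scatter, not how accurate either level is.

Carried over unchanged, this pair's difference would be off by 1.1 kcal/mol, outside the 0.7 kcal/mol allowed; the ranking is the same both times: the chloro member lies lower at M06-2X/def2-TZVP and at ωB97M-V/def2-TZVP.

How often such an estimate holds was counted on some computed cases of the class; for further cases it may hold less often.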